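`CC(=O)O/[CH:5]=[CH:7]/[CH2:1][N:8]=[N+:9]=[N-:4]`

N4-C5 has to be made and N8-C1 has to be broken in this step: `CC(=O)O/[CH:5]=[CH:7]/[CH2:1][N:8]=[N+:9]=[N-:4]>>CC(=O)O[C@H:5]([CH:7]=[CH2:1])[N:4]=[N+:9]=[N-:8]`. As drawn, from left to right, this step is a [3,3]-sigmatropic shift of an allylic azide (Winstein rearrangement).

What is the molecule on the left? Its backbone is a chain of three carbons, C5, C7 and C1. C5 carries one hydrogen and an acetoxy group, bonded through the ester oxygen, and a double bond drawn trans joins it to C7. C1 is a methylene carbon bonded to N8 of the azide group, whose nitrogens run N8, N9, N4. N9 bears the formal positive charge, and the end atom N4 bears the formal negative charge.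

What is the molecule on the right? It is an isomer of the left-hand molecule. C5 is a stereocentre here, drawn with one configuration, and its four partners are hydrogen, the acetoxy oxygen, C7 and N4. C7 and C1 make up a vinyl group, with C1 as its methylene end. The azide nitrogens run N4, N9, N8, with the formal positive charge on N9 and the formal negative charge on the end atom N8.

Which carbon-carbon bonds change? C1-C7 rises to a double bond, and C7-C5 drops to a single bond.

One set of geometries, optimised at B3LYP-D3(BJ)/def2-SVP, serves both levels; the comparison is of electronic energies in the gas phase; reaction energies are differences between the reactant and the product, each at its lowest located minimum. For this step the calculation gives a reaction energy of 0.1 kcal/mol at B3LYP-D3(BJ)/def2-SVP and of -1.1 kcal/mol at ωB97M-V/def2-TZVP, a shift of -1.2 kcal/mol; the reaction energy's sign turns between the two levels. In this class, with 108 steps counted, the shift has its median at -1.6 kcal/mol; -2.5 kcal/mol to -0.5 kcal/mol holds eight of ten; among those counted, this step lies inside that span. As to a further step of the class, the class's rule gives its reaction energy at ωB97M-V/def2-TZVP as the one at B3LYP-D3(BJ)/def2-SVP less 1.6 kcal/mol, give or take 1.1 kcal/mol, that span's farthest reach from its median; that margin is on the change of level alone. On this step: 0.1 kcal/mol less 1.6 kcal/mol gives -1.5 kcal/mol; the value computed at ωB97M-V/def2-TZVP is -1.1 kcal/mol; the difference, 0.4 kcal/mol, is inside the margin.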